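On seeing `[CH2:6]=[CH:5]/[CH:7]=[CH:3]\[CH2:8]C1OCCO1` and `[CH3:6]/[CH:5]=[CH:7]\[CH:3]=[CH:8]\C1OCCO1`, the forecaster thought of a thermal shift of one hydrogen from one end of a five-carbon chain to the other. The drawn structures allow that reading. H8 sits on C8, a saturated carbon that also carries the five-membered ring with its two oxygen atoms. C8 is joined to C3, and the chain runs on through C7 and C5 to the terminal methylene carbon C6. In the product the former H8 stands on C6, which has become a methyl group. H8-C8 breaks and H8-C6 forms. C8-C3 rises to a double bond and C3-C7 drops to a single bond. C7-C5 rises to a double bond and C5-C6 drops to a single bond.

The forecaster reasoned that the cis double bond between C3 and C7 would let C6 swing within reach of H8. It pictured a hydrogen shared between the two carbons while the double bonds move along the chain. The forecaster argued that the carbon bearing the two oxygen atoms would weaken the bond from C8 to H8. It reasoned that the same neighbour would stabilise radical-like character growing on C8. The barrier was therefore expected to lie a little under that of the unsubstituted parent diene. The forecaster judged the two sides of the reaction to be nearly equal in energy, so a nearly symmetric, central transition state was expected. The forecaster thought that the breaking bond at the more substituted C8 should be somewhat less stretched than the forming bond to C6.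

The geometry comes before the energy. At its start the path has H8-C8 at 1.10 Å at the reactant end of the path. The optimised saddle point shows H8-C8 at 1.43 Å at the transition state. On this breaking bond, the forecast of 1.43 Å for H8-C8 is exactly the calculated value and counts as a hit. The other contact of the migrating hydrogen is H8-C6 at 1.44 Å. The forecast of 1.48 Å for H8-C6 is 0.04 Å longer than the calculated value and counts as a hit.

How far each bond has come is a question of bond orders, and a convention is needed: bond orders are Wiberg bond orders in the IAO basis and charges are IAO charges, at B3LYP-D3(BJ)/def2-SVP. The hydrogen is bound as H8-C8 with a bond order of 0.46 at the transition state and H8-C6 with a bond order of 0.46. Along the carbon chain the calculation finds C8-C3 with a bond order of 1.35, C3-C7 with a bond order of 1.47 and C7-C5 with a bond order of 1.45, and the chain ends in C5-C6 with a bond order of 1.40. Expressed as progress, H8-C8 stands at 51% of its change in bond order, and H8-C6 stands at 48% of its change in bond order. As to where the saddle point lies on the way, the blind forecast that the transition state would be central holds: this is a central transition state.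

There remains the height of the saddle point. For the energies, barriers are counted from the reactant at its lowest located minimum; unless something else is named they are given in electronic energy, in the gas phase, at ωB97M-V/def2-TZVP//B3LYP-D3(BJ)/def2-SVP. The step has a barrier in electronic energy above the reactant at its lowest located minimum at ωB97M-V/def2-TZVP//B3LYP-D3(BJ)/def2-SVP in the gas phase that comes to 39.7 kcal/mol. Against that number, the blind forecast of 34.0 kcal/mol for the barrier in electronic energy above the reactant at its lowest located minimum at ωB97M-V/def2-TZVP//B3LYP-D3(BJ)/def2-SVP in the gas phase lies 5.7 kcal/mol under the calculated value.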